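What happens, bond by bond, when `O=[S:2]1(=O)[CH2:3][CH:6]=[CH:5][C@H:4]1c1ccc(Cl)cc1` gives up its sulfur dioxide?

Good place to start: the drawing itself, because a lot can be read from it with no calculation at all. The ring has five members. S2 carries two oxygens and is bonded to both C3 and C4. C3 is a plain methylene group. C4 carries one hydrogen and the chlorophenyl group, and it is the stereocentre of the molecule. The double bond lies between C5 and C6, next door to both of those carbons.

Now compare that with the products, sulfur dioxide `O=[S:2]=O` and the open diene `[CH2:3]=[CH:6]/[CH:5]=[CH:4]/c1ccc(Cl)cc1`. Two bonds break, C3-S2 and C4-S2. C3-C6 rises to a double bond and C5-C4 rises to a double bond, while C6-C5 drops to a single bond. The four ring carbons stay linked as one chain, with the chlorophenyl group at one end of it.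

What would one expect from these structures alone? The forecaster reasoned that the step would be a pericyclic fragmentation. It assumed that the two breaking bonds would be unequal. Stretching C4-S2 should place radical or partial charge character on a benzylic carbon with help from the aryl group. The methylene at C3 would have no such help. The forecaster expected C4-S2 to run ahead of C3-S2, with both bonds changing in a single stage through one transition state and no intermediate. The forecaster judged the barrier from the parent ring without the aryl group, and it expected the group at C4 to lower that barrier somewhat. It reasoned that an endothermic cleavage would place the transition state past the midpoint, and it thought the conjugation developing at C4 would pull it back to a central position.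

Let us settle the terms before we walk the path: the level is B3LYP-D3(BJ)/def2-SVP in the gas phase and the energies are given in electronic energy, unless something else is named; a barrier is counted from the minimum at the reactant end of the path. Also, bond orders are Wiberg bond orders in the IAO basis and charges are IAO charges.

Keep your eye on the two carbon-sulfur bonds as the ring opens, each with its length and its bond order, and note the energy beside them. 1% into the stretch of the path in which the bonds change, the electronic energy at B3LYP-D3(BJ)/def2-SVP in the gas phase stands at 4.3 kcal/mol above the minimum at the reactant end of the path; C3-S2 is 1.86 Å long (bond order 0.72), C4-S2 is 1.95 Å long (0.63).

Where on this stretch does the top of the climb lie? The transition state comes at 48% of the stretch of the path in which the bonds change. And how high is that top? The climb comes out as a 15.6 kcal/mol barrier in electronic energy above the minimum at the reactant end of the path at B3LYP-D3(BJ)/def2-SVP in the gas phase. The second number to set beside it is a 29.4 kcal/mol barrier in electronic energy above the minimum at the reactant end of the path at ωB97M-V/def2-TZVP//B3LYP-D3(BJ)/def2-SVP in the gas phase. The blind forecast of 30.0 kcal/mol for the barrier in electronic energy above the minimum at the reactant end of the path at B3LYP-D3(BJ)/def2-SVP in the gas phase came out 14.4 kcal/mol too high. As for where the saddle point sits, the blind forecast that the transition state would be central holds: judged by how far the bond changes have come, the transition state is central.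

Now go past the top and look at the same two carbon-sulfur bonds again. 99% into the stretch of the path in which the bonds change, the electronic energy at B3LYP-D3(BJ)/def2-SVP in the gas phase stands at 4.6 kcal/mol above the minimum at the reactant end of the path; C3-S2 is 2.89 Å long (bond order 0.06), C4-S2 is 2.83 Å long (0.05).

Do C3-S2 and C4-S2 change at one moment, or one after the other? Each bond has its own midpoint on the stretch, so take them in turn. C3-S2 is half changed at 50% of the stretch of the path in which the bonds change, and C4-S2 is half changed at 40% of that stretch. The blind forecast that C4-S2 would change before C3-S2 along the path has these numbers leaning in its favour: C4-S2 is ahead, though not by enough on every measure for a firm call. For the overall shape of the path, the forecast that the path would run in one stage holds: along the path the bonds change in one stage.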